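Student: When someone quotes the barrier for this ring closure, which number do they mean?

Tutor: Begin with the bonds. In `c1cc([C:6](/[CH:9]=[CH:8]\[CH:3]=[CH2:7])=[CH2:1])ccn1` the two methylene ends C7 and C1 are not joined; C7-C1 forms, so a ring closes, and the drawn product `c1cc([C:6]2=[CH:9][CH:8]=[CH:3][CH2:7][CH2:1]2)ccn1` holds a six-membered carbon ring. The other five bonds of the chain trade places. C7-C3 drops to a single bond, C8-C9 drops to a single bond, and C6-C1 drops to a single bond. C3-C8 rises to a double bond, and C9-C6 rises to a double bond. The pyridyl ring stays on C6 throughout and changes no bond. There is one molecule and one saddle point. How high is the climb, in which kind of energy, and counted from where?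

To speak of an energy we need a convention: energies are given in electronic energy at ωB97M-V/def2-TZVP//B3LYP-D3(BJ)/def2-SVP in the gas phase, unless something else is named, and a barrier is counted from the reactant at its lowest located minimum. In that convention the calculation gives a barrier of 27.0 kcal/mol in electronic energy above the reactant at its lowest located minimum at ωB97M-V/def2-TZVP//B3LYP-D3(BJ)/def2-SVP in the gas phase.

Now walk through the kinds of energy. With the vibrational ground level included, going from electronic energy to electronic energy with zero-point energy at B3LYP-D3(BJ)/def2-SVP in the gas phase moves the barrier, counted from the reactant at its lowest located minimum, by 0.0 kcal/mol, which counts as about the same. Next comes the thermal correction: going from electronic energy to enthalpy at B3LYP-D3(BJ)/def2-SVP in the gas phase moves the barrier, counted from the reactant at its lowest located minimum, by 0.8 kcal/mol, which counts as about the same, and the saddle point then stands at a barrier of 26.3 kcal/mol in enthalpy above the reactant at its lowest located minimum at ωB97M-V/def2-TZVP//B3LYP-D3(BJ)/def2-SVP in the gas phase. The step to free energy, with every vibration taken as harmonic, leads to a barrier of 28.0 kcal/mol in free energy (harmonic, 1 atm) above the reactant at its lowest located minimum at ωB97M-V/def2-TZVP//B3LYP-D3(BJ)/def2-SVP in the gas phase. What does the treatment of the soft vibrations do? With them handled separately, the computed value is a barrier of 27.7 kcal/mol in free energy (low modes after Grimme, 1 atm) above the reactant at its lowest located minimum at ωB97M-V/def2-TZVP//B3LYP-D3(BJ)/def2-SVP in the gas phase.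

Then the standard state. For a dissolved species the usual reference is a fixed concentration of one mole per litre, where a gas is referred to a fixed pressure. With the concentration reference, the soft-mode treatment yields a barrier of 27.7 kcal/mol in free energy (low modes after Grimme, 1 M) above the reactant at its lowest located minimum at ωB97M-V/def2-TZVP//B3LYP-D3(BJ)/def2-SVP in the gas phase.

And from where do we count? The open chain has several minima, and the one that the path runs back into from the saddle point is a starting point of its own. From there the climb comes out as a barrier of 23.3 kcal/mol in electronic energy above the minimum at the reactant end of the path at ωB97M-V/def2-TZVP//B3LYP-D3(BJ)/def2-SVP in the gas phase.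

If you want a harmonic free energy at the concentration reference, quote a barrier of 28.0 kcal/mol in free energy (harmonic, 1 M) above the reactant at its lowest located minimum at ωB97M-V/def2-TZVP//B3LYP-D3(BJ)/def2-SVP in the gas phase.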